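`C[Si](C)(C)Cc1cccc[c:1]1[N+:2]#[C-:9]`

The bond to be made is C1-C9 and the bond to be broken is C1-N2, in the reaction `C[Si](C)(C)Cc1cccc[c:1]1[N+:2]#[C-:9]>>C[Si](C)(C)Cc1cccc[c:1]1[C:9]#[N:2]`. On the left stands an aryl isocyanide, `[C-:9]#[N+:2][c:1]1ccccc1C[Si](C)(C)C`: a benzene ring in which C1 bears the isocyano group through N2. On the right stands the nitrile `C[Si](C)(C)Cc1cccc[c:1]1[C:9]#[N:2]`, in which C1 bears the cyano group through C9. The two structures are isomers: every atom of the reactant reappears in the product, and the atoms that link up differently are the three labelled ones. N2 and C9 are joined by a triple bond on both sides of the arrow, so this pair of atoms stays intact, and what changes is which of its two ends is attached to the ring. As drawn, the reactant carries a formal positive charge on N2 and a formal negative charge on C9, while the product carries no formal charge on either atom. In the reactant, C9 has a bond to N2 and to no other atom, and it stands two bonds away from C1, with N2 between them. The ring carbon next to C1 carries a methylene group bonded to a silicon atom, and that silicon carries three methyl groups. This trimethylsilylmethyl substituent stands on the same ring carbon in reactant and product, and the remaining four ring carbons each carry a hydrogen atom on both sides of the arrow. The change is therefore confined to C1 and the two atoms of the isocyano group: C1-N2 breaks and C1-C9 forms in the same step, at a single ring carbon. How high is the barrier to this exchange of ends at C1?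

No structure was relaxed in a solvent: each number there rests on single points at the gas-phase geometries and is set against the gas phase; energies are electronic, at B3LYP-D3(BJ)/def2-SVP, the barrier counted from the minimum at the reactant end of the path; 0.5 kcal/mol or less counts as about the same. The calculation finds a barrier of 42.4 kcal/mol in the gas phase for this exchange. In acetonitrile the conductor-like model raises the barrier by 0.6 kcal/mol and SMD raises it by 0.1 kcal/mol: the second counts as about the same as in the gas phase. In toluene the conductor-like model raises the barrier by 0.4 kcal/mol and SMD leaves it unchanged to the tenth of a kcal/mol: both count as about the same as in the gas phase. Acetonitrile and toluene leave the barrier about where the other does, 0.2 kcal/mol apart, both in the conductor-like model. Charges are IAO charges. The labelled atoms are C1, the ring carbon that bears the isocyano group, N2, the nitrogen of that group, and C9, its terminal carbon; at these atoms C1-C9 forms and C1-N2 breaks. The labelled atoms bear about as much charge, whatever its sign, at the transition state as at the reactant end of the path. In every 100 steps computed alike whose labelled atoms bear about as much charge, signs aside, at the transition state, acetonitrile in the conductor-like model lowers the barrier in 55, raises it in 12 and leaves it about the same in 33: this step belongs to the 12 with the higher barrier; in SMD acetonitrile leaves this step's barrier about the same.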